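`[CH:3]#[N+:9][O-:8].CC[C:5](C(C)(C)C)=[S:7]>>CC[C@:5]1(C(C)(C)C)[O:8][N:9]=[CH:3][S:7]1`

`[CH:3]#[N+:9][O-:8].CC(C)(C)[C:5](c1ncco1)=[S:7]>>CC(C)(C)[C@:5]1(c2ncco2)[O:8][N:9]=[CH:3][S:7]1`

Taken from left to right as drawn, the one reaction is a 1,3-dipolar cycloaddition of a nitrile oxide to a thiocarbonyl group and so is the other.

Both the ethyl member and the oxazol-2-yl member start from the same nitrile oxide, whose chain runs from C3 through N9 to O8, with a formal positive charge on N9 and a formal negative charge on O8. The second molecule on the left-hand side is in each case a thioketone: C5 bears a tert-butyl group and is doubly bonded to S7. The right-hand side of each reaction holds one molecule, a ring of five atoms in the sequence C5, O8, N9, C3, S7. Two bonds form, C3-S7 and O8-C5, and they close this ring. S7-C5 drops to a single bond. C3-N9 is drawn triple on the left-hand side and double on the right-hand side, and the two formal charges are gone from N9 and O8. The one group that is changed is the second substituent on C5: an ethyl group in the ethyl member, an oxazol-2-yl group in the oxazol-2-yl member, attached through the ring carbon between its oxygen and its nitrogen. On the left-hand side this group sits on C5, an atom whose bonds change; on the right-hand side it sits on the same atom, now the ring carbon that holds O8 and S7.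

Structures are not part of the comparison: reactants and products are the gas-phase ones in both media; the reaction energies compared are electronic ones, from the single level B3LYP-D3(BJ)/def2-SVP; both reaction energies are defined alike: the difference between the separate, relaxed molecules of the two sides, with the left-hand side subtracted; lower means more negative or less positive, and a lower member is named only where the two differ by more than 1.0 kcal/mol. In the gas phase the ethyl member shows a reaction energy of -42.5 kcal/mol, the oxazol-2-yl member one of -37.7 kcal/mol; the ethyl member's reaction energy is the lower of the two, by 4.8 kcal/mol. The ethyl member's reaction energy in a conductor-like polarizable continuum model of acetonitrile amounts to -39.9 kcal/mol, the oxazol-2-yl member's to -35.3 kcal/mol: a difference of 4.6 kcal/mol, and the ethyl member lies lower. Subtracting the ethyl member's reaction energy from the oxazol-2-yl member's gives the energy of a formal exchange: the oxazol-2-yl member's reaction forwards, the ethyl member's backwards. From the gas phase to the conductor-like model of acetonitrile, +2.6 kcal/mol is the shift of the ethyl member's reaction energy and +2.4 kcal/mol that of the oxazol-2-yl member's; the difference reads +4.8 kcal/mol in the gas phase and +4.6 kcal/mol in the conductor-like model of acetonitrile and so changes by 0.2 kcal/mol. The count for this class covers 83 pairs built from 59 reactions: the median sizes are 2.1 kcal/mol for the shift of a reaction energy and 0.2 kcal/mol for the change of a difference; in eight pairs out of ten the change stays at 0.9 kcal/mol or less; 55 pairs can be ranked in the gas phase, and in the conductor-like model of acetonitrile the ranking is unchanged in 53, reversed in none and lost, as too close, in 2; this pair is part of that count. For one more pair from the class, take the difference as it stands in the gas phase and use that value in the conductor-like model of acetonitrile: eight pairs out of ten stay within 0.9 kcal/mol; in 53 of the 55 ranked pairs the lower member stays the same; one reaction energy alone shifts by 2.1 kcal/mol in the median, at least double the 0.2 kcal/mol of a difference; what is measured is the change of medium, not the error of the continuum model. This pair's own difference changes by 0.2 kcal/mol between the two settings, within the rule's 0.9 kcal/mol; and the ethyl member keeps the lower reaction energy from the gas phase to the conductor-like model of acetonitrile.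

How often such an estimate holds was counted on some computed cases of the class; for further cases it may hold less often.

On the same geometries the more reliable ωB97M-V/def2-TZVP gives gas-phase reaction energies of -48.3 kcal/mol for the ethyl member and -45.6 kcal/mol for the oxazol-2-yl member.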